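`COC(OC)[C@H:5]1[S:2][CH:3]=[C:9]1C`

A dimethoxymethyl group on C5 and a methyl group on C9 stand out in the drawing: `COC(OC)[C@H:5]1[S:2][CH:3]=[C:9]1C>>COC(OC)/[CH:5]=[C:9](\C)[CH:3]=[S:2]`. As drawn, from left to right, this step is a four-electron ring opening of a 2H-thiete. The reactant is a four-membered ring of S2, C3, C9 and C5, with sulfur as its one heteroatom. C5 is the saturated ring carbon: it carries one hydrogen beside the dimethoxymethyl group and is a stereocentre as drawn. C3 carries one hydrogen and is bonded to S2 and, through a double bond, to C9. C9 carries the methyl group and has a single bond to C5. The one bond that breaks is S2-C5, and the ring opens there. The C3-C9 double bond drops to a single bond. C9-C5 rises to a double bond, and S2-C3 rises to a double bond. The product is an open-chain thioaldehyde with S2 at the end of the chain, bonded to C3. C5 is now a carbon of the new double bond, and the stereocentre is gone.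

Barriers are told in electronic energy, at B3LYP-D3(BJ)/def2-SVP; a barrier is counted from the reactant at its lowest located minimum; the structures are the gas-phase ones throughout, and a solvent model is laid on them in single-point calculations. For this step the calculation gives a barrier of 23.6 kcal/mol in the gas phase and of 23.3 kcal/mol in a conductor-like polarizable continuum model of toluene; that makes a shift of -0.3 kcal/mol. Taking the 106 counted steps of the class together, the same change of medium shifts the barrier by -0.6 kcal/mol in the median, and by -1.1 kcal/mol to -0.1 kcal/mol in eight of ten; this step is one of the counted; it lies within that span. As for a further step of this class, take 0.6 kcal/mol off its barrier in the gas phase to estimate the one in the conductor-like model of toluene, in most cases within 0.5 kcal/mol, the span's greatest distance from the median; the margin tells how well the one medium's barrier can stand in for the other's, nothing on the continuum model's accuracy; the margin of this class is larger than half of its median shift (0.5 kcal/mol against 0.6 kcal/mol): in eight of ten counted steps the barrier shifts the same way, by -1.1 kcal/mol at one end and -0.1 kcal/mol at the other, so the class gives the direction and not the size. Taking this step as the case, 23.6 kcal/mol less 0.6 kcal/mol is 23.0 kcal/mol; the calculation in the conductor-like model of toluene gives 23.3 kcal/mol; the gap, 0.3 kcal/mol, lies inside the margin; with nothing taken off the gap would be the same, 0.3 kcal/mol.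

How often such an estimate holds was counted on some computed cases of the class; for further cases it may hold less often.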